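`C/[N:1]=[N+:6](\C)[N-:3]C(=O)CC#N.C[C:9]#[CH:2]>>C[N:1]1[N:6](C)[N:3](C(=O)CC#N)[CH:2]=[C:9]1C`

`C/[N:1]=[N+:6](\C)[N-:3]C(=O)CC#N.CO[C:9]#[CH:2]>>CO[C:9]1=[CH:2][N:3](C(=O)CC#N)[N:6](C)[N:1]1C`

Each of the two reactions drawn here, read from left to right, is a 1,3-dipolar cycloaddition of an azimine to an alkyne.

The two structures differ at one position: the group on C9 of the alkyne, which is a methyl group in the methyl member and a methoxy group, attached through its oxygen, in the methoxy member. The azimine is the same open chain of three nitrogen atoms in both. N1 bears a methyl group and is double-bonded to N6, which bears a second methyl group and a formal positive charge. N6 is joined by a single bond to N3, which bears a formal negative charge and a cyanoacetyl group, a carbonyl carbon linked through a methylene carbon to a cyano group. The alkyne is terminal: C2 carries hydrogen, and C9 carries the varied group. In both members two bonds form, N1-C9 and N3-C2, and no bond breaks. N1-N6 drops to a single bond, and C9-C2, triple in the alkyne, is double in the product. The varied group stands directly on C9, an atom that gains a bond. Each product is a neutral five-membered ring running N1, N6, N3, C2, C9, with methyl groups on N1 and N6, the cyanoacetyl group on N3 and the varied group on C9.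

At 1.0 kcal/mol or less a gap counts as too close to call; all barriers here are electronic energies in the gas phase; either member's barrier starts from the separated molecules; both levels use one set of geometries, optimised at B3LYP-D3(BJ)/def2-SVP.

For the methyl member the barrier at B3LYP/def2-SVP is 15.5 kcal/mol, for the methoxy member it is 11.9 kcal/mol: the two lie 3.6 kcal/mol apart, and the methoxy member has the lower barrier.

At B3LYP-D3(BJ)/def2-SVP the barrier is 7.9 kcal/mol for the methyl member and 4.7 kcal/mol for the methoxy member; between the two lies a gap of 3.2 kcal/mol, the methoxy member being the lower.

The change from B3LYP/def2-SVP to B3LYP-D3(BJ)/def2-SVP moves the methyl member's barrier by -7.6 kcal/mol and the methoxy member's by -7.2 kcal/mol; the gap between the two, counted as the methoxy member's barrier less the methyl member's, changes from -3.6 kcal/mol to -3.2 kcal/mol, by 0.4 kcal/mol.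

Across 354 counted pairs of 297 reactions in this class, a single barrier moves by a median of 8.6 kcal/mol, the gap of a pair by a median of 0.4 kcal/mol, signs left aside; eight of ten gaps stay within 0.8 kcal/mol; 214 of the pairs have a gap that is called at B3LYP/def2-SVP: at B3LYP-D3(BJ)/def2-SVP the order is kept in 196 of these, turned round in 2 and too close to call in 16; this pair is one of those counted.

Turning to a further pair of the class, the gap at B3LYP-D3(BJ)/def2-SVP is estimated as the gap at B3LYP/def2-SVP, plus or minus 0.8 kcal/mol in eight cases of ten; a single barrier is another matter: its median move, 8.6 kcal/mol, is at least twice the gap's, 0.4 kcal/mol; these numbers leave aside how near either level comes to the truth.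

Worked on this pair: a move of 0.4 kcal/mol, within the allowance of 0.8 kcal/mol; the pair's order holds: the methoxy member has the lower barrier at B3LYP/def2-SVP and at B3LYP-D3(BJ)/def2-SVP.

How often such an estimate holds was counted on some computed cases of the class; for further cases it may hold less often.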